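`CC(=O)[N-:3]/[N+:6](C)=[N:8]/C.C[C:5](CC#N)=[CH2:4]>>CC(=O)[N:3]1[N:6](C)[N:8](C)[C@@:5](C)(CC#N)[CH2:4]1`

`C/[N:8]=[N+:6](\C)[N-:3]C(=O)C(F)(F)F.C[C:5](CC#N)=[CH2:4]>>C[N:8]1[N:6](C)[N:3](C(=O)C(F)(F)F)[CH2:4][C@@:5]1(C)CC#N`

Taken from left to right as drawn, the one reaction is a 1,3-dipolar cycloaddition of an azimine to an alkene and so is the other.

The acetyl member and the trifluoroacetyl member share their alkene: C4 is a methylene end, and C5 carries a methyl group and a cyanomethyl group. They also share a chain of three nitrogens, N3, N6 and N8 in a row, with a methyl group on N6 and another on N8. The left-hand side of each reaction is two separate molecules, this alkene and an azimine. In the azimine, N6 carries the formal plus charge, N3 carries the formal minus charge, and N6 and N8 are joined by a double bond. The right-hand side of each reaction is one molecule with a five-membered ring made of three nitrogens and two carbons, and the formal charges are gone. Both members change the same bonds. N8-C5 forms, and N3-C4 forms. N8-N6 drops to a single bond, and C5-C4 drops to a single bond. The one thing changed between the members is the group on N3: an acetyl group in the acetyl member, a trifluoroacetyl group in the trifluoroacetyl member. Its carbonyl carbon is bonded directly to N3 on both sides of the arrow, so the group sits on an atom that takes up a new bond. The three fluorines of the trifluoroacetyl member stand on the carbon beyond that carbonyl carbon, where the acetyl member has three hydrogens.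

Structures are not part of the comparison: reactants and products are those of B3LYP-D3(BJ)/def2-SVP, and so are the harmonic frequencies; which member has the lower, that is the more negative, reaction energy is said only for differences above 1.0 kcal/mol; what is compared throughout is the reaction energy at B3LYP-D3(BJ)/def2-SVP in the gas phase; one definition serves both members: right-hand side less left-hand side, taken between the separate, relaxed molecules of the two sides; the conditions behind a free energy are an ideal gas at 1 atm for each molecule, and 298.15 K; two molecules end as one in both reactions: translation and rotation are given up for vibration, a loss of entropy that the free energy counts and the electronic energy does not.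

The acetyl member has a reaction energy of -47.1 kcal/mol in electronic energy, the trifluoroacetyl member one of -41.8 kcal/mol; the two differ by 5.3 kcal/mol, with the acetyl member the lower.

Taken in free energy, the reaction energy is -27.5 kcal/mol in the acetyl member's case and -22.4 kcal/mol in the trifluoroacetyl member's; the two differ by 5.1 kcal/mol, with the acetyl member the lower.

The difference, the trifluoroacetyl member's reaction energy less the acetyl member's, is what a formal exchange would cost or give: the trifluoroacetyl member's reaction forwards together with the acetyl member's backwards.

The shifts from electronic energy to free energy are +19.6 kcal/mol (the acetyl member) and +19.4 kcal/mol (the trifluoroacetyl member): the difference goes from +5.3 kcal/mol to +5.1 kcal/mol, a change of 0.2 kcal/mol.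

For this class the count runs over 289 pairs, which draw on 214 reactions: this change of the kind of energy shifts a reaction energy by 19.2 kcal/mol and the difference within a pair by 0.6 kcal/mol, median sizes; in eight pairs out of ten the difference changes by at most 1.0 kcal/mol; 224 pairs can be ranked in electronic energy, and in free energy the ranking is unchanged in 208, reversed in none and lost, as too close, in 16; this pair was itself counted.

Looking ahead to the next pair of this class, the difference in electronic energy is kept as the estimate in free energy, with 1.0 kcal/mol either way covering eight cases out of ten; of the 224 ranked pairs the ranking survives in 208; single reaction energies are shifted at least twice as much, 19.2 kcal/mol against 0.6 kcal/mol in the median; whether the harmonic treatment is right in itself, these counts do not say.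

This pair's own difference changes by 0.2 kcal/mol between the two settings, within the rule's 1.0 kcal/mol; in electronic energy as in free energy, the lower reaction energy belongs to the acetyl member.

How often such an estimate holds was counted on some computed cases of the class; for further cases it may hold less often.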